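Question: how far along its path does the saddle point of this step lie, how does that place go with the reaction energy, and does this step go with its class?

At the reactant end of the path, before any bond has started to change, the step stands as drawn: `CC(C)(C)O[C:7]1=[C:4](C(F)(F)F)[CH2:6][N:8]=[N:5][CH2:2]1>>CC(C)(C)O[C:7]([C:4](C(F)(F)F)=[CH2:6])=[CH2:2].[N:8]#[N:5]`.

The step drawn here, read from left to right, is a retro-Diels-Alder loss of dinitrogen from a 3,6-dihydropyridazine to a diene.

The reactant `CC(C)(C)O[C:7]1=[C:4](C(F)(F)F)[CH2:6][N:8]=[N:5][CH2:2]1` is one six-membered ring. Read round the ring, its atoms run C7, C4, C6, N8, N5, C2 and back to C7. The two nitrogens are joined to each other by a double bond and carry no group. On either side of them stands a methylene carbon: C6 is bonded to N8, and C2 is bonded to N5. The remaining two ring atoms, C7 and C4, are joined by the carbon-carbon double bond of the ring.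

The groups sit on those two alkene carbons. C7 bears a tert-butoxy group, attached through its oxygen, and C7 is the neighbour of the methylene carbon C2. C4 bears a trifluoromethyl group, and C4 is the neighbour of the methylene carbon C6. Each of the two methylene carbons carries only hydrogens besides its ring bonds. Each bond to nitrogen therefore has a substituted alkene carbon next to its carbon end, with the oxygen group beside C2-N5 and the fluorinated group beside C6-N8.

Now the changes. Two bonds break, C6-N8 and C2-N5, and each runs from a methylene carbon to a nitrogen. No new bond forms between atoms that were unbonded in the reactant. The remaining four changes are changes of order within the existing skeleton. C6-C4 rises to a double bond, C7-C2 rises to a double bond, and C4-C7 drops to a single bond. N5-N8 rises to a triple bond, and the two nitrogens leave as dinitrogen, `N#N`. The ring is open in the other product, the diene `[CH2:2]=[C:7](OC(C)(C)C)[C:4](=[CH2:6])C(F)(F)F`, whose four-carbon chain runs C6, C4, C7, C2 with a methylene end at each terminus. C7 still bears the tert-butoxy group and C4 still bears the trifluoromethyl group; neither group has a bond that changes in this step.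

Counted from the minimum at the reactant end of the path, the energies are electronic, at B3LYP-D3(BJ)/def2-SVP in the gas phase; how far a bond has come is measured by the share made of its change in Wiberg bond order from end to end of the path. The barrier comes to 9.9 kcal/mol, the reaction energy to -31.1 kcal/mol. The saddle point has C6-N8 at 1.76 Å (bond order 0.63) and C2-N5 at 1.91 Å (bond order 0.55). There the two breaking bonds have come 39% of their way on the mean; in its class, 274 steps computed alike, the median is 38% and eight of ten lie between 35% and 41%: this step lies inside that span. Cut in two at their median reaction energy, -31.5 kcal/mol, these steps stand so: the more downhill half has its saddle points at a median of 38%, the other half at 39%: within a point of each other: in this class the two halves do not part; this step is of the less downhill half. Taken class by class, 87 classes computed alike: the classes' saddle points lie at a median of 27% in the third with the most downhill median reaction energies (-107.9 kcal/mol to -31.5 kcal/mol), 39% in the middle third, 51% in the third at the uphill end (-9.5 kcal/mol to +39.7 kcal/mol); this step's class, at -31.5 kcal/mol, belongs to the first third; for related steps textbooks know this direction, the more downhill the earlier the saddle point, as the Hammond postulate. In this step's class the bonds have come within 3 points of the class's median in eight of ten or more of the steps: so much to allow for on a next step of the class. On the same geometries the more reliable ωB97M-V/def2-TZVP gives this step a reaction energy of -36.5 kcal/mol. At ωB97M-V/def2-TZVP the median reaction energy for this step's class would be about -36 kcal/mol in place of -31.5 kcal/mol.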